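B: How high is the barrier for `CC(=O)c1ccc([N+:4](=[CH2:3])[C-:1](C#N)[C:5](C)=[O:6])cc1>>CC(=O)c1ccc([N:4]2[CH2:3][O:6][C:5](C)=[C:1]2C#N)cc1`, and where does that step end?

A: As drawn, from left to right, this step is a ring closure of an acyl azomethine ylide to a 4-oxazoline.

B: Start with the drawing. What has to change?

A: C3-O6 forms. C1-C5 rises to a double bond, N4-C3 drops to a single bond, and C5-O6 drops to a single bond. The product holds a five-membered ring.

B: Which carbon-oxygen bond is which?

A: C5-O6 belongs to the acyl group on C1. C3-O6 is the new bond, from that same oxygen to the methylene end.

B: What sits on the reacting atoms?

A: C3 is a methylene end. N4 carries the aryl ring with its acetyl group, C1 carries the cyano group, and C5 carries a methyl group. N4 bears the formal plus charge and C1 the formal minus charge.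

B: Now the open questions. How close do C3 and O6 come at the saddle point, and how far has the new bond come there?

A: Bond orders are Wiberg bond orders in the IAO basis and charges are IAO charges, at B3LYP-D3(BJ)/def2-SVP. The optimised saddle point has C3-O6 at 2.10 Å at the transition state, and the product has C3-O6 at 1.43 Å at the product end of the path. The new bond shows a bond order of 0.33 for C3-O6 at the transition state. The other three bonds show a bond order of 1.31 for C1-C5, a bond order of 1.43 for N4-C3 and a bond order of 1.49 for C5-O6. C3-O6 stands at 28% of its change in bond order. The saddle point is early.

B: How does charge sit on the two ends of the new bond?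

A: The path runs from C3 with a charge of -0.19 e at the reactant end of the path to C3 with a charge of -0.04 e at the transition state. At the oxygen end it runs from O6 with a charge of -0.47 e at the reactant end of the path to O6 with a charge of -0.44 e at the transition state.

B: And the height of the climb?

A: What follows is electronic energy at ωB97X-D/def2-TZVP on geometries from B3LYP-D3(BJ)/def2-SVP in the gas phase, with each barrier counted from the minimum at the reactant end of the path, wherever nothing else is named. Closing the ring takes a 5.3 kcal/mol barrier in electronic energy above the minimum at the reactant end of the path at ωB97X-D/def2-TZVP//B3LYP-D3(BJ)/def2-SVP in the gas phase.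

B: What does a solvent continuum do to that number?

A: Going from the gas phase to the SMD (solvation model based on density) continuum model of acetonitrile at B3LYP-D3(BJ)/def2-SVP, in electronic energy, moves the barrier, counted from the reactant at its lowest located minimum, by 0.6 kcal/mol: the two values count as about the same.

B: Where does the step end?

A: The product `CC(=O)c1ccc(N2COC(C)=C2C#N)cc1` comes out with a -13.2 kcal/mol reaction energy in electronic energy between the minima at the two ends of the path at ωB97X-D/def2-TZVP//B3LYP-D3(BJ)/def2-SVP in the gas phase.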